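Two bonds have to break in `COC(=O)O[C:7]1=[C:4](C)[CH2:8][S@@:6](=O)[O:3][CH2:1]1>>COC(=O)O[C:7]([C:4](C)=[CH2:8])=[CH2:1].O=[S:6]=[O:3]`: C8-S6 and C1-O3. No new pair of atoms is joined as drawn, and the remaining changes lie in bonds that already exist. C8-C4 rises to a double bond, C7-C1 rises to a double bond, C4-C7 drops to a single bond and O3-S6 rises to a double bond.

The reactant `COC(=O)O[C:7]1=[C:4](C)[CH2:8][S@@:6](=O)[O:3][CH2:1]1` is a ring of six atoms: C7, C4, C8, S6, O3 and C1. A methyl group stands on C4, a methyl carbonate group is attached through its oxygen to C7, and S6 carries a further oxygen outside the ring. Out of this ring come the open chain `C=C(C)C(=C)OC(=O)OC`, which keeps both groups, and `O=S=O`.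

As drawn, from left to right, this step is a retro-hetero-Diels-Alder loss of sulfur dioxide from a sultine to a diene.

At the transition state the reacting atoms form a ring of six atoms, and its shape is endo.

How high is the climb to that saddle point? The setting, unless another is named: electronic energy, ωB97M-V/def2-TZVP//B3LYP-D3(BJ)/def2-SVP, the gas phase, with a barrier measured from the reactant at its lowest located minimum. On that footing the calculation gives a barrier that comes to 24.4 kcal/mol in electronic energy above the reactant at its lowest located minimum at ωB97M-V/def2-TZVP//B3LYP-D3(BJ)/def2-SVP in the gas phase.

From where does the count start? One molecule goes in, so there are no two partners to separate. The path itself offers a second count, a barrier that comes to 24.4 kcal/mol in electronic energy above the minimum at the reactant end of the path at ωB97M-V/def2-TZVP//B3LYP-D3(BJ)/def2-SVP in the gas phase.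

What happens when the energy of the same structures is taken with other methods? Level after level on the same structures (the saddle point and the minima on both sides, from B3LYP-D3(BJ)/def2-SVP), the barrier in electronic energy above the reactant at its lowest located minimum in the gas phase reads 20.3 kcal/mol at B3LYP-D3(BJ)/def2-SVP, 27.1 kcal/mol at M06-2X/6-311+G(d,p), 25.8 kcal/mol at PBE0-D3(BJ)/def2-SVP, 25.1 kcal/mol at ωB97X-D/6-311+G(d,p) and 24.4 kcal/mol at ωB97M-V/def2-TZVP.

How does each method compare with the one that produced the geometries? Taken one at a time, with B3LYP-D3(BJ)/def2-SVP as the reference, M06-2X/6-311+G(d,p)//B3LYP-D3(BJ)/def2-SVP gives a barrier, counted from the reactant at its lowest located minimum, that is 6.8 kcal/mol higher, in electronic energy in the gas phase. In the same way, with B3LYP-D3(BJ)/def2-SVP as the reference, PBE0-D3(BJ)/def2-SVP//B3LYP-D3(BJ)/def2-SVP gives a barrier, counted from the reactant at its lowest located minimum, that is 5.5 kcal/mol higher, in electronic energy in the gas phase. Likewise, with B3LYP-D3(BJ)/def2-SVP as the reference, ωB97X-D/6-311+G(d,p)//B3LYP-D3(BJ)/def2-SVP gives a barrier, counted from the reactant at its lowest located minimum, that is 4.8 kcal/mol higher, in electronic energy in the gas phase.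

Does a medium around the molecule move the barrier? Four continuum treatments, two for each of two solvents, address this question. The barrier, counted from the reactant at its lowest located minimum, moves by 0.5 kcal/mol on the way from the gas phase into a conductor-like polarizable continuum model of acetonitrile, at B3LYP-D3(BJ)/def2-SVP, in electronic energy: the two values count as about the same, and the barrier, counted from the reactant at its lowest located minimum, moves by 0.3 kcal/mol on the way from the gas phase into the SMD (solvation model based on density) continuum model of acetonitrile, at B3LYP-D3(BJ)/def2-SVP, in electronic energy: the two values count as about the same. The barrier, counted from the reactant at its lowest located minimum, moves by 0.2 kcal/mol on the way from the gas phase into a conductor-like polarizable continuum model of toluene, at B3LYP-D3(BJ)/def2-SVP, in electronic energy: the two values count as about the same, and the barrier, counted from the reactant at its lowest located minimum, moves by 0.2 kcal/mol on the way from the gas phase into the SMD (solvation model based on density) continuum model of toluene, at B3LYP-D3(BJ)/def2-SVP, in electronic energy: the two values count as about the same.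

Where does the step lead? The step carries a reaction energy that comes to 9.2 kcal/mol in electronic energy between the minima at the two ends of the path at B3LYP-D3(BJ)/def2-SVP in the gas phase. It also shows a reaction energy that comes to 7.5 kcal/mol in electronic energy between the minima at the two ends of the path at ωB97M-V/def2-TZVP//B3LYP-D3(BJ)/def2-SVP in the gas phase.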